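Look at what sits on the reacting atoms in `[CH:6]#[N+:8][CH2-:1].O=[N+]([O-])/[CH:5]=[CH:3]/C(F)(F)F>>O=[N+]([O-])[C@H:5]1[CH:6]=[N:8][CH2:1][C@@H:3]1C(F)(F)F`, and you have the step in front of you. The step drawn here, read from left to right, is a 1,3-dipolar cycloaddition of a nitrile ylide to an alkene. What is the first molecule on the left? It is the ylide, a chain of three heavy atoms: C6 carries one hydrogen and a triple bond to N8, N8 bears the formal positive charge, and C1 is a methylene end with the formal negative charge. And its partner? It is an alkene with one hydrogen on each of its two carbons: C5 carries the nitro group, C3 carries the trifluoromethyl group, and the two groups stand on opposite sides of the double bond as drawn. What is on the right? One molecule, a five-membered ring holding a single nitrogen atom. Which bonds are new? C6-C5 forms and C1-C3 forms, each joining an end of the ylide to a carbon of the alkene. Which are gone? C5-C3 drops to a single bond, and the triple bond of the ylide appears in the ring as a carbon-nitrogen double bond. The formal charges on N8 and C1 are gone too. In the product, C5 and C3 are both stereocentres as drawn.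

The geometries come from B3LYP-D3(BJ)/def2-SVP and stay the same at both levels; a reaction energy is the difference between the separate, relaxed molecules of the two sides; electronic energies in the gas phase are used throughout. At B3LYP-D3(BJ)/def2-SVP this step's reaction energy is -76.4 kcal/mol; at B3LYP-D3(BJ)/def2-TZVP it is -70.9 kcal/mol: the reaction energy shifts by +5.5 kcal/mol. For this class (262 counted steps), shifts run from +4.1 kcal/mol to +5.8 kcal/mol in eight cases of ten, with a median of +4.9 kcal/mol; this step is among those counted and lies inside that span. For a further step of this class, add 4.9 kcal/mol to the value at B3LYP-D3(BJ)/def2-SVP, and the result estimates that step's reaction energy at B3LYP-D3(BJ)/def2-TZVP, give or take 0.9 kcal/mol (how far that span reaches from its median); that margin is on the change of level alone. On this step: -76.4 kcal/mol plus 4.9 kcal/mol gives -71.5 kcal/mol, where B3LYP-D3(BJ)/def2-TZVP gives -70.9 kcal/mol; the two values lie 0.6 kcal/mol apart, inside the margin. On the same geometries the more reliable ωB97M-V/def2-TZVP gives this step a reaction energy of -82.2 kcal/mol.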